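`N#C/[CH:7]=[CH:2]/[CH:9]=[CH2:1].C1CC1[CH:4]=[O:5]>>N#C[C@H:7]1[CH:2]=[CH:9][CH2:1][C@H:4](C2CC2)[O:5]1`

`[CH2:1]=[CH:9][CH:2]=[CH2:7].C1CC1[CH:4]=[O:5]>>C1CC1[C@H:4]1[CH2:1][CH:9]=[CH:2][CH2:7][O:5]1`

Each of the two reactions drawn here, read from left to right, is a hetero-Diels-Alder reaction of a diene with a heterodienophile.

What stays the same: in the cyano member and the hydrogen member alike, the heterodienophile is cyclopropanecarbaldehyde, with aldehyde carbon C4 double-bonded to O5 and carrying the cyclopropyl group. The diene is the four-carbon chain C1, C9, C2, C7, drawn with its double bonds at C1-C9 and C2-C7. Two bonds form in both reactions: C1-C4 closes between one diene end and the aldehyde carbon, and C7-O5 closes between the other diene end and the oxygen. No bond breaks in the drawing. C1-C9 drops to a single bond, C2-C7 drops to a single bond, C4-O5 drops to a single bond, and C9-C2 rises to a double bond.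

The one changed group sits on C7: the cyano member has a cyano group there, the hydrogen member a second hydrogen. Note for later: C7 is itself a reacting atom, the one that gains the new bond to O5. Each product is a ring of six atoms, C7, C2, C9, C1, C4 and O5, with its one remaining double bond at C9-C2. C4 bears the cyclopropyl group in both products. C7, next to the ring oxygen, bears the cyano group in the cyano member's product and is a methylene in the hydrogen member's.

Every barrier below is an electronic energy at B3LYP-D3(BJ)/def2-SVP; which barrier is the lower is said only for gaps over 1.0 kcal/mol; no structure is optimised anew in the solvent model: the geometries are the gas-phase ones; a barrier means, for both members, the height above the separated molecules. The members are compared by their exo transition states, and the endo ones are left out.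

The cyano member comes to a barrier of 28.2 kcal/mol in the gas phase, the hydrogen member to one of 25.4 kcal/mol, a gap of 2.8 kcal/mol with the hydrogen member as the lower.

In a conductor-like polarizable continuum model of toluene the barrier is 28.9 kcal/mol for the cyano member and 25.8 kcal/mol for the hydrogen member: the hydrogen member has the lower barrier, by 3.1 kcal/mol.

Going from the gas phase to the conductor-like model of toluene, the barrier of the cyano member moves by +0.7 kcal/mol, that of the hydrogen member by +0.4 kcal/mol; the gap, the hydrogen member's barrier less the cyano member's, goes from -2.8 kcal/mol to -3.1 kcal/mol: a move of 0.3 kcal/mol.

Across 507 counted pairs of 515 reactions in this class, a gap moves by 0.3 kcal/mol in the median where a barrier moves by 0.5 kcal/mol (sizes alone), and by 0.7 kcal/mol or less in eight pairs of ten; of the 355 pairs whose gap is called in the gas phase, the order in the conductor-like model of toluene is the same in 337, the reverse in none and too close to call in 18; this pair is one of those counted.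

For a further pair of this class, the estimate of the gap in the conductor-like model of toluene is the gap in the gas phase, to within 0.7 kcal/mol in eight cases of ten; the barriers themselves move somewhat further: 0.5 kcal/mol in the median against 0.3 kcal/mol, less than twice as far; what is counted is what the change of medium does to a pair's gap, not the error of the continuum model.

With 0.3 kcal/mol, the move of this pair's gap lies within the allowance of 0.7 kcal/mol; and the order stands: the lower barrier is the hydrogen member's in the gas phase and in the conductor-like model of toluene.

How often such an estimate holds was counted on some computed cases of the class; for further cases it may hold less often.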